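`CCOC(=O)C[N+:9]([B-:7](F)(F)[CH2:1][CH:6]=[CH2:3])=[CH2:8]>>CCOC(=O)C[N:9]([B:7](F)F)[CH2:8][CH2:3][CH:6]=[CH2:1]`

`CCC(=O)C[N+:9]([B-:7](F)(F)[CH2:1][CH:6]=[CH2:3])=[CH2:8]>>CCC(=O)C[N:9]([B:7](F)F)[CH2:8][CH2:3][CH:6]=[CH2:1]`

The two reactions drawn here belong to one class: read from left to right, each is a transfer of the allyl group from boron to the imine carbon within the adduct of an allylborane with an imine, over a ring of six, giving an aminoborane.

One oxygen atom is the single change between the two structures: the ethoxycarbonyl member has it between the carbonyl carbon and the ethyl group, and the propanoyl member has the ethyl group straight on the carbonyl carbon. That group, ethoxycarbonyl in the one and propanoyl in the other, sits on an unlabelled methylene carbon bonded to N9. It stands one atom off N9, and neither the group nor its methylene has a bond that forms or breaks. Everything else is common to both members. The reactant has N9 double-bonded to the methylene carbon C8 and singly bonded to B7, with a formal positive charge on N9 and a formal negative charge on B7. B7 carries two fluorines and the allyl chain: C1 on boron, then C6, then the terminal C3. In the same step C3-C8 forms and C1-B7 breaks. C6-C1 rises to a double bond; C3-C6 and N9-C8 each drop to a single bond. Each product is a neutral aminoborane: B7 keeps its two fluorines and its bond to N9, and N9 bears a chain running C8, C3, C6, C1 with a terminal double bond, plus the methylene with the changed group.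

Both kinds of energy are computed on one set of geometries, optimised at B3LYP-D3(BJ)/def2-SVP, with the harmonic frequencies from there; either member's barrier starts from the reactant at its lowest located minimum; all barriers here come from one level, B3LYP-D3(BJ)/def2-SVP, in the gas phase; gaps of 1.0 kcal/mol or less are left uncalled; for the free energies every molecule counts as an ideal gas at 1 atm and 298.15 K. The members are compared by their boat transition states, and the chair ones are left out.

The barriers in electronic energy are 10.4 kcal/mol for the ethoxycarbonyl member and 11.6 kcal/mol for the propanoyl member: the two lie 1.2 kcal/mol apart, and the ethoxycarbonyl member has the lower barrier.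

The ethoxycarbonyl member comes to a barrier of 12.3 kcal/mol in free energy, the propanoyl member to one of 12.7 kcal/mol, a gap of 0.4 kcal/mol: too close to call.

Going from electronic energy to free energy, the barrier of the ethoxycarbonyl member moves by +1.9 kcal/mol, that of the propanoyl member by +1.1 kcal/mol: the gap (the propanoyl member's barrier less the ethoxycarbonyl member's) goes from +1.2 kcal/mol to +0.4 kcal/mol and so moves by 0.8 kcal/mol.

With 101 pairs of 97 reactions of this class counted, by size, the median move is 1.6 kcal/mol for a barrier and 0.3 kcal/mol for a gap, and eight gaps of ten move by 0.7 kcal/mol or less; of the 71 pairs whose gap is called in electronic energy, the order in free energy is the same in 64, the reverse in none and too close to call in 7; the count takes in this pair too.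

As for a further pair of this class, take the gap in electronic energy as the estimate of the gap in free energy, usually to within 0.7 kcal/mol; against a gap's 0.3 kcal/mol, a barrier's own median move is 1.6 kcal/mol: twice as much or more; how true the harmonic treatment is lies outside these numbers.

This pair's own move of the gap, 0.8 kcal/mol, lies beyond the 0.7 kcal/mol that covers eight cases of ten; the ethoxycarbonyl member has the lower barrier in electronic energy; in free energy the two are too close to call.

How often such an estimate holds was counted on some computed cases of the class; for further cases it may hold less often.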